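In `Brc1ccc(-[n:2]2[n:7][n:6][c:1](-c3ccccc3)[n:8]2)cc1>>Brc1ccc([N-:2][N+:8]#[C:1]c2ccccc2)cc1.[N:7]#[N:6]`, a para-bromophenyl group sits on N2 and a phenyl group sits on C1. As drawn, from left to right, this step is a loss of dinitrogen from a 2-substituted tetrazole to a nitrile imine.

The reactant `Brc1ccc(-[n:2]2[n:7][n:6][c:1](-c3ccccc3)[n:8]2)cc1` is built around a five-membered ring of four nitrogen atoms and one carbon atom. Its atoms run in the order N2, N7, N6, C1, N8, and N8 is bonded to N2 as well. N6, N7 and N8 carry no substituent. The left side of the equation holds one molecule and the right side holds two. One product is dinitrogen, `[N:7]#[N:6]`, which consists of the adjacent ring atoms N7 and N6; N7-N6 is drawn there as a triple bond. The other product, `Brc1ccc([N-:2][N+:8]#[C:1]c2ccccc2)cc1`, is the nitrile imine, an open chain of the three atoms N2, N8 and C1, with the para-bromophenyl group at the N2 end and the phenyl group at the C1 end. Two ring bonds are gone on the product side: C1-N6 and N2-N7. Each of them joined a substituted ring atom to one atom of the dinitrogen. The drawing shows no new bond between atoms that were unbonded in the reactant. In the chain, C1-N8 is drawn as a triple bond, N2 bears a formal negative charge and N8 bears a formal positive charge.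

The energies are electronic, in the gas phase; reaction energies are differences between the separate, relaxed molecules of the two sides; both levels are run on one set of geometries, from B3LYP-D3(BJ)/def2-SVP. For this step the calculation gives a reaction energy of 20.7 kcal/mol at B3LYP-D3(BJ)/def2-SVP and of 13.5 kcal/mol at B3LYP-D3(BJ)/def2-TZVP: a shift of -7.2 kcal/mol. In this class, with 274 steps counted, the same change of level shifts the reaction energy by -7.1 kcal/mol in the median, by -7.6 kcal/mol to -6.4 kcal/mol in eight of ten; among those counted, this step lies inside that span. For a further step of this class, the estimate of the reaction energy at B3LYP-D3(BJ)/def2-TZVP is the value at B3LYP-D3(BJ)/def2-SVP less 7.1 kcal/mol, give or take 0.7 kcal/mol, that span's farthest reach from its median; it is the shift's spread that the margin measures: how near either level comes to the true value is another matter. For this step the rule yields 20.7 kcal/mol less 7.1 kcal/mol, that is 13.6 kcal/mol, against 13.5 kcal/mol at B3LYP-D3(BJ)/def2-TZVP; the two values lie 0.1 kcal/mol apart, inside the margin.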